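`CS(=O)(=O)[N:6]=[N+:8]=[N-:1].C/[CH:9]=[CH:4]\CO`

Note to self, for the next time I need this saddle point. Groups first. On the azide, the methylsulfonyl group sits on N6, N8 is the middle nitrogen, and N1 at the far end has no substituent. On the alkene, a methyl group sits on C9 and a hydroxymethyl group on C4. The whole step as drawn: `CS(=O)(=O)[N:6]=[N+:8]=[N-:1].C/[CH:9]=[CH:4]\CO>>CS(=O)(=O)[N:6]1[N:8]=[N:1][C@H:4](CO)[C@@H:9]1C`.

The step drawn here, read from left to right, is a 1,3-dipolar cycloaddition of an azide to an alkene.

Reading the drawing, N6-C9 forms and N1-C4 forms, so the chain of three nitrogens and the two alkene carbons close into a five-membered ring. N6-N8 drops to a single bond, and C9-C4 drops to a single bond. The methyl-bearing carbon ends up on the sulfonyl-bearing nitrogen, and the hydroxymethyl-bearing carbon on the end nitrogen.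

At the saddle point, the reacting atoms form a ring of five atoms. That saddle point and the minima on both sides were optimised at B3LYP-D3(BJ)/def2-SVP, and each other level here is a single point on those geometries. Two things are open. How high is the barrier at each level? And how many kcal/mol separate one level from another?

The setting, unless another is named: electronic energy, B3LYP-D3(BJ)/def2-SVP, the gas phase, with a barrier measured from the separated molecules.

Shifts come first, beginning with the level that keeps the basis set of the geometry's own level: set against B3LYP-D3(BJ)/def2-SVP, PBE0-D3(BJ)/def2-SVP//B3LYP-D3(BJ)/def2-SVP moves the barrier, counted from the separated molecules, by 0.6 kcal/mol: the two values count as about the same; both barriers are in electronic energy in the gas phase.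

Next is a level that differs in both functional and basis set: set against B3LYP-D3(BJ)/def2-SVP, M06-2X/6-31G(d)//B3LYP-D3(BJ)/def2-SVP raises the barrier, counted from the separated molecules, by 4.3 kcal/mol; both barriers are in electronic energy in the gas phase.

Last comes the same functional with another basis set: set against B3LYP-D3(BJ)/def2-SVP, M06-2X/6-311+G(d,p)//B3LYP-D3(BJ)/def2-SVP raises the barrier, counted from the separated molecules, by 4.9 kcal/mol; both barriers are in electronic energy in the gas phase.

Now the barriers themselves, starting from the geometry's own level, where the calculation gives a barrier of 8.8 kcal/mol in electronic energy above the separated molecules at B3LYP-D3(BJ)/def2-SVP in the gas phase. The first single point gives a barrier of 9.4 kcal/mol in electronic energy above the separated molecules at PBE0-D3(BJ)/def2-SVP//B3LYP-D3(BJ)/def2-SVP in the gas phase. The second comes out as a barrier of 13.1 kcal/mol in electronic energy above the separated molecules at M06-2X/6-31G(d)//B3LYP-D3(BJ)/def2-SVP in the gas phase. The third gives a barrier of 13.7 kcal/mol in electronic energy above the separated molecules at M06-2X/6-311+G(d,p)//B3LYP-D3(BJ)/def2-SVP in the gas phase.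

Now the reaction energies, in the same sequence of levels. The geometry's own level gives a -32.4 kcal/mol reaction energy in electronic energy between the separate, relaxed molecules of the two sides at B3LYP-D3(BJ)/def2-SVP in the gas phase. Next stands a -39.7 kcal/mol reaction energy in electronic energy between the separate, relaxed molecules of the two sides at PBE0-D3(BJ)/def2-SVP//B3LYP-D3(BJ)/def2-SVP in the gas phase. After that comes a -39.8 kcal/mol reaction energy in electronic energy between the separate, relaxed molecules of the two sides at M06-2X/6-31G(d)//B3LYP-D3(BJ)/def2-SVP in the gas phase. The series closes with a -37.6 kcal/mol reaction energy in electronic energy between the separate, relaxed molecules of the two sides at M06-2X/6-311+G(d,p)//B3LYP-D3(BJ)/def2-SVP in the gas phase.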